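You asked which bonds change in this step, and the drawing holds the answer: `[Ni:6]([CH2:1][CH2:4]c1ccc(s1)C1C[C@@H](C(C=O)=CC=1)c1ccccc1)(<-[C:5]1N(CCN1c1c(cc(C)cc1C)C)c1c(cc(cc1C)C)C)[Cl:3]>>[NiH:6]<-1([Cl:3])(<-[C:5]2N(c3c(cc(C)cc3C)C)CCN2c2c(cc(C)cc2C)C)<-[CH:4](=[CH2:1]1)c1ccc(s1)C1C[C@H](c2ccccc2)C(=CC=1)C=O`. By the drawing, Ni6-H4 forms while C4-H4 breaks; C4 joins Ni6 as part of the bound alkene. The step is a beta-hydride elimination at nickel. Now read the metal and its surroundings. C1 is bonded to Ni6 and to C4, and C4 carries a thiophene ring, which in turn bears a cyclohexadiene ring with an aldehyde and a phenyl group. A neural network potential named OrbMol v2 produced energies and geometries. The ligands of Ni6 at the start include a dimesityl imidazolidinylidene carbene and chloride. C5 sits between the ring nitrogens of that carbene and is the atom that holds it to the metal. At the start H4 and C4 are held by Ni6 in an agostic contact, which the drawing leaves out.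

The forecaster had the drawing, the kind of step, the method and a note on the starting form, and no number. The forecaster reasoned that much of the geometric preparation was already done, with the ring of Ni6, C1, C4 and H4 in place and H4 already near the metal. It judged that the step had only to pass H4 fully to Ni6 while C4 slid into side-on contact. The main cost was placed in breaking the weakened C4-H4 bond, offset by the strong new metal-hydride bond and by back-donation into the new alkene. With C1 opposite the strongly donating carbene, the Ni6-C1 bond was taken to be weak and flexible, ready to rotate toward the alkene geometry, and H4 was headed for a favourable place opposite the weaker chloride. The thienyl ring on C4 was thought to stabilise developing positive charge and to conjugate with the forming alkene, lowering the barrier further. The mesityl groups were seen to crowd the metal somewhat, yet the alkene stayed monosubstituted and its substituent could turn away, while the remote ring with its aldehyde and phenyl group was given little direct influence. The forecaster settled on a small barrier, still a real one as the agostic stabilisation had to be lost, with Ni6-H4 at the transition state already near a true hydride bond.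

Here is what the calculation gave. All three points were computed with paired spins, as a singlet. In the starting form C4-H4 measures 1.23 Å, and in the starting form Ni6-C4 stands at 2.11 Å. Follow the migrating hydrogen: in the starting form Ni6-H4 is 1.60 Å, at the top of the barrier 1.45 Å, in the final form 1.44 Å. The guess of 1.45 Å for Ni6-H4 at the saddle met the computed value. No length is given for C4-H4 at the transition state, where the method is less certain. Turn to the carbon pair: C1-C4 moves from 1.48 Å through 1.40 Å at the top of the barrier to 1.36 Å, while Ni6-C1 is 1.89 Å in the starting form and 1.99 Å at the top of the barrier. Now the other ligands: in the starting form Ni6-C5 is 1.95 Å, at the top of the barrier 1.90 Å, in the final form 1.86 Å, and Ni6-Cl3 comes to 2.23 Å at the top of the barrier, against 2.17 Å in the starting form and 2.25 Å in the final form. On Ni6, C1 lies opposite C5 at the start and the former H4 opposite Cl3 at the end; rearranged forms were not computed.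

OrbMol v2 was fitted to ωB97M-V/def2-TZVPD; a small network trained at this level on similar steps corrected the electronic energies. Now for the energies. Gas-phase electronic energy is meant, counted from the starting minimum. The path makes a climb of 2.6 kcal/mol to the saddle point. The path was followed from one starting conformer. The end minus the start is -0.3 kcal/mol, too little to call one the lower. One barrier of the step, forward or back, is near the method's error. Zero-point energy is not part of the electronic energies, while a hydrogen moves in this step. On the barrier the forecaster named 7.0 kcal/mol, which is 4.4 kcal/mol too high.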